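`[CH2:6]=[CH:5][CH:1]=[CH2:3].FC[CH:7]=[O:9]>>FC[C@@H:7]1[CH2:6][CH:5]=[CH:1][CH2:3][O:9]1`

`c1csc(/[CH:3]=[CH:1]/[CH:5]=[CH2:6])c1.FC[CH:7]=[O:9]>>FC[C@@H:7]1[CH2:6][CH:5]=[CH:1][C@@H:3](c2cccs2)[O:9]1`

The pair shown is made of two reactions of a single class: each time, from left to right as drawn, a hetero-Diels-Alder reaction of a diene with a heterodienophile.

The single change between the two structures lies on C3: in the hydrogen member C3 is a methylene end with two hydrogen atoms, and in the 2-thienyl member one of these hydrogen atoms is replaced by a 2-thienyl group, a five-membered ring containing sulfur and joined through its carbon next to the sulfur. The left-hand side of each reaction holds two molecules. One is the diene, a chain of four carbon atoms in the sequence C6, C5, C1, C3, with double bonds at C6-C5 and C1-C3. The other, the same in both members, is an aldehyde whose carbon C7 is doubly bonded to O9 and carries a fluoromethyl group. The right-hand side holds one molecule, a six-membered ring of O9, C3, C1, C5, C6 and C7. Two bonds are new there: C6-C7 forms and C3-O9 forms. C6-C5, C1-C3 and C7-O9 each drop to a single bond, and C5-C1 rises to a double bond. On both sides the 2-thienyl group sits on C3, itself an atom whose bonds change: a diene end on the left-hand side, a ring carbon bonded to O9 on the right-hand side.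

Reactants and products keep the structures optimised at B3LYP-D3(BJ)/def2-SVP, at whichever level their energy is computed; both reaction energies are defined alike: the difference between the separate, relaxed molecules of the two sides, with the left-hand side subtracted; two reaction energies within 1.0 kcal/mol of each other are too close to call; otherwise the more negative one is named as the lower; the four reaction energies are electronic energies, computed for the gas phase.

The hydrogen member has a reaction energy of -30.0 kcal/mol at B3LYP-D3(BJ)/def2-SVP, the 2-thienyl member one of -24.3 kcal/mol: the hydrogen member is lower in reaction energy by 5.7 kcal/mol.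

The reaction energies at ωB97M-V/def2-TZVP are -29.8 kcal/mol (the hydrogen member) and -26.9 kcal/mol (the 2-thienyl member), so that the hydrogen member lies 2.9 kcal/mol lower.

The difference, the 2-thienyl member's reaction energy less the hydrogen member's, is what a formal exchange would cost or give: the 2-thienyl member's reaction forwards together with the hydrogen member's backwards.

The shifts from B3LYP-D3(BJ)/def2-SVP to ωB97M-V/def2-TZVP are +0.2 kcal/mol (the hydrogen member) and -2.6 kcal/mol (the 2-thienyl member); with its sign, the difference is +5.7 kcal/mol before and +2.9 kcal/mol after the change, 2.8 kcal/mol apart.

The count for this class covers 1,499 pairs built from 1,358 reactions: 0.5 kcal/mol is the median size of a difference's change, 1.3 kcal/mol that of a reaction energy's shift; in eight pairs out of ten the change is 1.3 kcal/mol or less; for the 1,075 pairs that can be ranked at B3LYP-D3(BJ)/def2-SVP, the ranking at ωB97M-V/def2-TZVP is the same in 960, reversed in 2 and too close to call in 113; this pair was itself counted for the class.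

For a pair of the class that was not counted, estimate the difference at ωB97M-V/def2-TZVP by the one at B3LYP-D3(BJ)/def2-SVP; eight times out of ten the two lie within 1.3 kcal/mol; the ranking is kept in 960 of 1,075 ranked pairs; single reaction energies are shifted at least twice as much, 1.3 kcal/mol against 0.5 kcal/mol in the median; whether either level is right in itself, these counts do not say.

This pair's own difference changes by 2.8 kcal/mol between the two settings, outside the rule's 1.3 kcal/mol; at B3LYP-D3(BJ)/def2-SVP as at ωB97M-V/def2-TZVP, the lower reaction energy belongs to the hydrogen member.

How often such an estimate holds was counted on some computed cases of the class; for further cases it may hold less often.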